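We put the bond that forms and the bond that breaks on the board first, in this step: `[Pd+:5](<-[P:6](C)(C)C)([c:4]1ncccc1[C@@H](OCC#Cc1cc2C(=O)C(=O)Nc2cc1)c1cccs1)<-[OH:1][B-:3](O)([c:2]1cccs1)O>>[Pd:5](<-[OH:1][B:3](O)O)([c:4]1c(cccn1)[C@H](c1cccs1)OCC#Cc1ccc2c(c1)C(C(=O)N2)=O)([c:2]1sccc1)<-[P:6](C)(C)C`. The bond Pd5-C2 is completed, and C2-B3 is lost. Energies and geometries rest on a neural network potential, OrbMol v2. On palladium at the start we read C4, a carbon of the pyridine ring beside its nitrogen, then P6, then O1, which gives its electrons to the metal and stays bonded to B3. P6 belongs to trimethylphosphine. Boron carries O1, two further hydroxyl groups and a thiophene ring through C2, and that ring is the group that travels. The neighbouring carbon of the pyridine ring holds a stereocentre with a second thiophene ring and an ether arm that runs through an alkyne to an isatin ring system, and all of this rides along untouched. What happens here is a transmetalation from boron to palladium. Where does C2 sit before it leaves boron? The drawing leaves it out, but C2 bridges B3 and Pd5 from the start. This is a single step of the cycle, from a complex treated as already formed. Which groups face each other across palladium at the top of the climb? At the saddle point C2 stands opposite P6, and O1 opposite C4. Now we follow the travelling carbon along the path. At the start Pd5-C2 is 2.32 Å, at the saddle point 2.15 Å, at the end 2.06 Å. C2-B3 is 1.66 Å at the start and 2.01 Å in the transition structure. We also watch the oxygen that stays on boron. B3-O1 comes to 1.47 Å at the saddle, against 1.54 Å at the start and 1.40 Å at the end. Around the metal we check the angle between the carbons. The angle C4-Pd5-C2 passes from 107° at the start to 94° at the saddle and to 89° at the end. The potential stands in for ωB97M-V/def2-TZVPD. The remaining bonds to palladium go on our list too. Pd5-C4 is 1.98 Å at the start, 1.97 Å in the transition structure and 1.97 Å at the end. At the saddle point Pd5-P6 measures 2.29 Å; it is 2.24 Å at the start and 2.33 Å at the end. We turn to the energies. Barriers start from the starting minimum, in gas-phase electronic energy. The step costs us a barrier of 8.2 kcal/mol. The barrier comes from one starting conformer. The second minimum sits 2.2 kcal/mol below the first. The same saddle point gives us a barrier of 10.4 kcal/mol for the way back.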